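`C[S:8]CC1OCCO1.CC(=O)[CH2:9][Br:7]`

S8 of the sulfide sits between a methyl group and a methylene group. That methylene group leads on to a five-membered ring with two oxygen atoms, and it is attached to the ring carbon that stands between those two oxygens. In the other molecule, C9 is a methylene carbon that bears Br7 and stands next to a carbonyl carbon, which carries a methyl group. The reaction as drawn is `C[S:8]CC1OCCO1.CC(=O)[CH2:9][Br:7]>>CC(=O)[CH2:9][S@@+:8](C)CC1OCCO1.[Br-:7]`. As drawn, from left to right, this step is a bimolecular alkylation of a sulfide by an alkyl halide to a sulfonium salt. Both molecules on the left are neutral. On the right, S8 has three carbon neighbours and a formal positive charge, and Br7 stands alone as an anion. Two bonds change: S8-C9 forms and C9-Br7 breaks.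

From these structures the forecaster reasoned that sulfur would attack C9 from the back side of C9-Br7. Both bonds should then change in a single concerted displacement, through one transition state. The forecaster expected the carbonyl group next to C9 to speed this attack, and bromide should be a good leaving group. A neutral sulfur nucleophile would have to generate charge separation, and that should hold the barrier up again. The forecaster judged these effects together and guessed a value for the barrier. The forecaster assumed that the polar medium would stabilise the charged product strongly, so the transition state should lie near the middle of the path. Bond formation and bond breaking should have come to comparable extents there. The forecaster argued that charge separation would grow along the path, so C9-Br7 should start changing earlier than S8-C9.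

What follows is electronic energy at B3LYP-D3(BJ)/ma-def2-SVP (with p functions on hydrogen) in a conductor-like polarizable continuum model of acetonitrile wherever nothing else is named, with each barrier counted from the complex of the two partners; the geometries were optimised in that medium too. Bond orders are Wiberg bond orders in the IAO basis and charges are IAO charges. The atoms to watch are S8 and Br7 around C9, and at 26% of the stretch of the path in which the bonds change the electronic energy at B3LYP-D3(BJ)/ma-def2-SVP (with p functions on hydrogen) in a conductor-like polarizable continuum model of acetonitrile is 8.4 kcal/mol above the complex of the two partners, with S8-C9 at 2.68 Å (bond order 0.17), C9-Br7 at 2.26 Å (0.70). Where does the transition state lie on this stretch? The transition state comes at 49% of the stretch of the path in which the bonds change. The blind forecast that the transition state would be central holds: judged by how far the bond changes have come at the transition state, 48% on average (under 40% early, over 60% late), the transition state is central; the per cent of the stretch says where it lies on the way, which is another measure.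

How high is the climb to it? The calculation puts it at an 18.3 kcal/mol barrier in electronic energy above the complex of the two partners at ωB97M-V/def2-TZVP//B3LYP-D3(BJ)/ma-def2-SVP (with p functions on hydrogen) in a conductor-like polarizable continuum model of acetonitrile. The path itself carries an 11.6 kcal/mol barrier in electronic energy above the complex of the two partners at B3LYP-D3(BJ)/ma-def2-SVP (with p functions on hydrogen) in a conductor-like polarizable continuum model of acetonitrile. The blind forecast of 20.0 kcal/mol for the barrier in electronic energy above the complex of the two partners at B3LYP-D3(BJ)/ma-def2-SVP (with p functions on hydrogen) in a conductor-like polarizable continuum model of acetonitrile was 8.4 kcal/mol too high.

Concerning the sequence of the two bonds, the blind forecast that C9-Br7 would change before S8-C9 along the path has the numbers leaning in its favour: the bond orders early in the stretch put C9-Br7 ahead, though it does not lead by enough on every measure for a firm call. The forecast that the path would run in one stage holds: along the path the bonds change in one stage.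

Beyond the transition state, for S8 and Br7 around C9, at 99% of the stretch of the path in which the bonds change the electronic energy at B3LYP-D3(BJ)/ma-def2-SVP (with p functions on hydrogen) in a conductor-like polarizable continuum model of acetonitrile is 0.9 kcal/mol below the complex of the two partners, with S8-C9 at 1.89 Å (bond order 0.90), C9-Br7 at 2.97 Å (0.05). At 99% of that stretch the path is not yet at its end: the energy there lies 6.3 kcal/mol above the minimum at the product end of the path. The calculation gives a reaction energy in electronic energy between the minima at the two ends of the path at B3LYP-D3(BJ)/ma-def2-SVP (with p functions on hydrogen) in a conductor-like polarizable continuum model of acetonitrile that comes to -7.2 kcal/mol.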